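The step drawn as `FC(F)(F)c1ccc(-[n:3]2[n:1][cH:2][n:6][n:9]2)cc1>>FC(F)(F)c1ccc([N-:3][N+:1]#[CH:2])cc1.[N:6]#[N:9]` asks for two bonds to break, C2-N6 and N3-N9. The ring of the reactant has five atoms, N3, N1, C2, N6 and N9, and N3 carries the aryl ring with its trifluoromethyl group. With both bonds gone, N6 and N9 leave as a separate molecule, joined by a triple bond. N3, N1 and C2 remain as a chain on the aryl ring, drawn with a triple bond between N1 and C2, a formal positive charge on N1 and a formal negative charge on N3.

As drawn, from left to right, this step is a loss of dinitrogen from a 2-substituted tetrazole to a nitrile imine.

How high is the pass between these two ends, and which number carries the name of the barrier? What follows is electronic energy at ωB97M-V/def2-TZVP on geometries from B3LYP-D3(BJ)/def2-SVP in the gas phase, with each barrier counted from the reactant at its lowest located minimum, wherever nothing else is named. On that footing, the calculation arrives at a barrier of 46.8 kcal/mol above the reactant at its lowest located minimum, in electronic energy at ωB97M-V/def2-TZVP//B3LYP-D3(BJ)/def2-SVP in the gas phase.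

What becomes of that number once the vibrations enter? Zero-point energy comes in with a barrier of 42.7 kcal/mol above the reactant at its lowest located minimum, in electronic energy with zero-point energy at ωB97M-V/def2-TZVP//B3LYP-D3(BJ)/def2-SVP in the gas phase. Enthalpy is the next kind of energy, and the saddle point then stands at a barrier of 43.5 kcal/mol above the reactant at its lowest located minimum, in enthalpy at ωB97M-V/def2-TZVP//B3LYP-D3(BJ)/def2-SVP in the gas phase. The next step along this line brings a barrier of 39.6 kcal/mol above the reactant at its lowest located minimum, in free energy (harmonic, 1 atm) at ωB97M-V/def2-TZVP//B3LYP-D3(BJ)/def2-SVP in the gas phase.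

Does the treatment of the low modes move it? The same saddle point now shows a barrier of 40.9 kcal/mol above the reactant at its lowest located minimum, in free energy (low modes after Grimme, 1 atm) at ωB97M-V/def2-TZVP//B3LYP-D3(BJ)/def2-SVP in the gas phase.

And the standard state? The standard state of a free energy names the concentration or pressure at which each species is taken to be present. The other standard state brings a barrier of 39.6 kcal/mol above the reactant at its lowest located minimum, in free energy (harmonic, 1 M) at ωB97M-V/def2-TZVP//B3LYP-D3(BJ)/def2-SVP in the gas phase. With the low modes treated as before, it brings a barrier of 40.9 kcal/mol above the reactant at its lowest located minimum, in free energy (low modes after Grimme, 1 M) at ωB97M-V/def2-TZVP//B3LYP-D3(BJ)/def2-SVP in the gas phase.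

What happens if the geometries stay as they are and only the level of the energy calculation changes? With the saddle point and the minima on both sides kept as optimised at B3LYP-D3(BJ)/def2-SVP, the barrier in electronic energy above the reactant at its lowest located minimum in the gas phase comes to 39.3 kcal/mol at B3LYP-D3(BJ)/def2-SVP, 45.4 kcal/mol at M06-2X/6-311+G(d,p), 48.8 kcal/mol at M06-2X/6-31G(d) and 46.8 kcal/mol at ωB97M-V/def2-TZVP.

How far does each of the two other levels stand from the level of the geometries? Set against B3LYP-D3(BJ)/def2-SVP, M06-2X/6-311+G(d,p)//B3LYP-D3(BJ)/def2-SVP raises the barrier, counted from the reactant at its lowest located minimum, by 6.1 kcal/mol; both barriers are in electronic energy in the gas phase. In the second comparison, set against B3LYP-D3(BJ)/def2-SVP, M06-2X/6-31G(d)//B3LYP-D3(BJ)/def2-SVP raises the barrier, counted from the reactant at its lowest located minimum, by 9.5 kcal/mol; both barriers are in electronic energy in the gas phase.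

What does a continuum medium do to the barrier? For one solvent model, the barrier, counted from the reactant at its lowest located minimum, rises by 1.5 kcal/mol on the way from the gas phase into a conductor-like polarizable continuum model of acetonitrile, at B3LYP-D3(BJ)/def2-SVP, in electronic energy. With the other model of that solvent, the barrier, counted from the reactant at its lowest located minimum, rises by 3.0 kcal/mol on the way from the gas phase into the SMD (solvation model based on density) continuum model of acetonitrile, at B3LYP-D3(BJ)/def2-SVP, in electronic energy. In a second solvent, the barrier, counted from the reactant at its lowest located minimum, moves by 0.9 kcal/mol on the way from the gas phase into a conductor-like polarizable continuum model of toluene, at B3LYP-D3(BJ)/def2-SVP, in electronic energy: the two values count as about the same. With its other model, the barrier, counted from the reactant at its lowest located minimum, rises by 2.4 kcal/mol on the way from the gas phase into the SMD (solvation model based on density) continuum model of toluene, at B3LYP-D3(BJ)/def2-SVP, in electronic energy.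

Where does the step lead? The step has a reaction energy of 19.2 kcal/mol between the minima at the two ends of the path, in electronic energy at ωB97M-V/def2-TZVP//B3LYP-D3(BJ)/def2-SVP in the gas phase. It also shows a reaction energy of 17.7 kcal/mol between the minima at the two ends of the path, in electronic energy at B3LYP-D3(BJ)/def2-SVP in the gas phase.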